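Let us start with the bonds you have to make and break, and you will find them by their atom labels in the reaction as drawn: `CC(=O)[N-:9]/[N+:7](C)=[N:8]/C.COC(=O)[CH:3]=[CH2:4]>>COC(=O)[C@@H:3]1[N:9](C(C)=O)[N:7](C)[N:8](C)[CH2:4]1`. As drawn, from left to right, this step is a 1,3-dipolar cycloaddition of an azimine to an alkene.

Which bonds, then? N8-C4 forms and N9-C3 forms: two new bonds, each joining a nitrogen of one molecule to a carbon of the other. N8-N7 drops to a single bond, and C4-C3 drops to a single bond. No bond breaks outright in this step.

What are you looking at on each side? The azimine `C/[N:8]=[N+:7](\C)[N-:9]C(C)=O` is a chain of three nitrogens, N9, N7 and N8. N7, in the middle, carries a methyl group and the formal positive charge, and it is double-bonded to N8. N8 carries a methyl group of its own. N9 carries the formal negative charge and an acetyl group, joined through its carbonyl carbon. The alkene `[CH2:4]=[CH:3]C(=O)OC` is methyl acrylate. C3 bears one hydrogen and the methyl ester group, attached through the ester's carbonyl carbon, while C4 is the methylene end of the double bond.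

Which end meets which? The acetyl-bearing nitrogen N9 meets the ester-bearing carbon C3, and the methyl-bearing nitrogen N8 meets the methylene end C4. The transition state taken here is the endo one, with the ester's carbonyl group s-cis to the C4-C3 double bond.

And what is new in the product `COC(=O)[C@H:3]1[CH2:4][N:8](C)[N:7](C)[N:9]1C(C)=O`? It holds a saturated five-membered ring of three nitrogens and two carbons, with no formal charge left on any atom, and C3 is now a stereocentre.

The geometries come from B3LYP-D3(BJ)/def2-SVP; the barriers, electronic energies in the gas phase, count from the complex of the two partners. The two molecules first bind to a complex that lies 14.2 kcal/mol below them at B3LYP-D3(BJ)/def2-SVP; the saddle point lies above that complex and 1.8 kcal/mol below the separated molecules: hence the barriers here count from the complex. One caution: in a basis of this size each partner borrows the other's basis functions once the two are close, which lowers the complex and the transition state by a few kcal/mol against the separated molecules (basis-set superposition). Between B3LYP-D3(BJ)/def2-SVP and ωB97M-V/def2-TZVP this step's barrier moves by +6.0 kcal/mol: from 12.4 kcal/mol to 18.4 kcal/mol. Eight of ten of the 186 steps of its class computed alike show a move between +2.8 kcal/mol and +6.3 kcal/mol, with a median of +4.7 kcal/mol: this step lies inside that span. What to allow for on a next step of this class computed alike: 1.9 kcal/mol around the barrier at B3LYP-D3(BJ)/def2-SVP with the class's median added, as in eight of ten or more of these steps. For this step too the sum came within the allowance: 17.1 kcal/mol, 1.3 kcal/mol from its barrier at ωB97M-V/def2-TZVP; without the median added the miss is 6.0 kcal/mol; this step is itself among the 186 steps counted.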